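`[CH:5]#[N+:8][O-:6].CC[C:4](C(C)(C)C)=[S:9]`

What does trading the hydrogen on C5 for a chloro group do to this ring closure, with everything else left alone? The hydrogen member as drawn: `[CH:5]#[N+:8][O-:6].CC[C:4](C(C)(C)C)=[S:9]>>CC[C@:4]1(C(C)(C)C)[O:6][N:8]=[CH:5][S:9]1`. The chloro member starts from `[O-][N+]#CCl` and ends at `CC[C@]1(C(C)(C)C)ON=C(Cl)S1`, and the other partner, `CCC(=S)C(C)(C)C`, is common to both.

Reading the drawing: in the three-atom partner, C5 is triply bonded to N8, and N8 carries O6, with a formal plus on N8 and a formal minus on O6. In the other partner, C4 holds an ethyl group and a tert-butyl group and is double-bonded to S9. Two bonds form, C5-S9 and O6-C4. S9-C4 drops to a single bond, and the triple bond C5-N8 becomes a double bond. The product ring has five atoms: C4, O6, N8, C5 and S9.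

The varied group therefore sits directly on a reacting atom, one that gains a bond in this step. O6, the other end of the partner, is two bonds away from C5, through N8. Open questions for later me: how far does the barrier move with this swap, what happens to each new bond at the transition state, and where does each step end?

For these notes, the level is ωB97M-V/def2-TZVP//B3LYP-D3(BJ)/def2-SVP in the gas phase and the energies are given in electronic energy, unless something else is named; a barrier is counted from the separated molecules. In the calculation, going from the hydrogen member to the chloro member lowers the barrier in electronic energy above the separated molecules at ωB97M-V/def2-TZVP//B3LYP-D3(BJ)/def2-SVP in the gas phase by 4.3 kcal/mol, from 4.8 kcal/mol to 0.5 kcal/mol.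

Now the saddle points. For the bonds, by bond order is meant the Wiberg bond order in the IAO basis, at B3LYP-D3(BJ)/def2-SVP. As for their position on the path, the transition state is early in both members.

The group sits on C5. How long is C5-S9 at each saddle point? Side by side, C5-S9 at the transition state of the chloro member, 2.53 Å, is longer than that bond at the transition state of the hydrogen member, 2.44 Å. Now the other new bond, at the end of the partner away from the group. Does O6-C4 respond as well? Here, O6-C4 at the transition state of the hydrogen member, 2.42 Å, is shorter than that bond at the transition state of the chloro member, 2.50 Å. How far have the two forming bonds come, and how evenly do they share the change? On that, the two members are about the same in the mean share of their change in bond order that the two forming bonds have made and the synchronicity, all at the transition state.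

Next, put the two products beside each other. As computed, the reaction energy in electronic energy between the separate, relaxed molecules of the two sides at ωB97M-V/def2-TZVP//B3LYP-D3(BJ)/def2-SVP in the gas phase for the hydrogen member, -48.3 kcal/mol, is higher than that for the chloro member, -57.9 kcal/mol.

One more pair of barriers comes from the geometry calculations themselves. There, the barrier in electronic energy above the separated molecules at B3LYP-D3(BJ)/def2-SVP in the gas phase for the chloro member, -4.0 kcal/mol, is lower than that for the hydrogen member, 0.6 kcal/mol.

Last check for this pair: do the barrier and the O6-C4 distance at the transition state go together?

In this pair the lower barrier in electronic energy above the separated molecules at ωB97M-V/def2-TZVP//B3LYP-D3(BJ)/def2-SVP in the gas phase goes with the longer O6-C4 distance at the transition state.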